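`CO[C:8]([CH:1]=[CH2:2])=[CH2:9].O=C1C=C(Cl)C(=O)[CH:3]=[CH:7]1`

The ring in which the bonds change holds six atoms: C2, C1, C8 and C9 of the diene, and C7 and C3 of the dienophile. The methoxy member runs as `CO[C:8]([CH:1]=[CH2:2])=[CH2:9].O=C1C=C(Cl)C(=O)[CH:3]=[CH:7]1>>CO[C:8]1=[CH:1][CH2:2][C@@H:3]2C(=O)C(Cl)=CC(=O)[C@@H:7]2[CH2:9]1`, and the fluoro member as `F[C:8]([CH:1]=[CH2:2])=[CH2:9].O=C1C=C(Cl)C(=O)[CH:3]=[CH:7]1>>O=C1C=C(Cl)C(=O)[C@@H:3]2[CH2:2][CH:1]=[C:8](F)[CH2:9][C@H:7]12`. Two bonds form, C2-C3 and C9-C7, and these two close the new ring. C1-C8 rises to a double bond, while C2-C1, C8-C9 and C3-C7 each drop to a single bond.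

The one change between the two reactions is the group on C8: methoxy in one, fluoro in the other. C8 is an end of neither new bond. It is bonded directly to C9, one end of the new bond C9-C7, while C2, the diene's end of C2-C3, lies two bonds away from C8. How high is the barrier with each group? Does the exchange on C8 alter how far C9-C7 has come at the transition state, and what of C2-C3? How evenly do the two bonds change, and where does the step end?

What follows is electronic energy at ωB97M-V/def2-TZVP on geometries from B3LYP-D3(BJ)/def2-SVP in the gas phase wherever nothing else is named, with each barrier counted from the separated molecules. With the group on C8 exchanged, from the fluoro member to the methoxy member the barrier in electronic energy above the separated molecules at ωB97M-V/def2-TZVP//B3LYP-D3(BJ)/def2-SVP in the gas phase goes down by 1.6 kcal/mol, from 14.3 kcal/mol to 12.7 kcal/mol.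

Now the transition states. In each member the reacting atoms form a ring of six atoms, endo in shape. For the progress of the bonds, the bond orders are of Wiberg's kind, in the IAO basis, at B3LYP-D3(BJ)/def2-SVP. The bond next to the changed carbon is C9-C7, and the bond at the other end of the diene is C2-C3. Across the pair, the two members are about the same in the mean share of their change in bond order that the two forming bonds have made, the share of its change in bond order that C2-C3 has made and the share of its change in bond order that C9-C7 has made, all at the transition state. On the position of the saddle point along the path, the transition state is early in both members.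

How evenly do the two forming bonds change in each member? In the calculation, the synchronicity at the transition state of the methoxy member, 0.86, is smaller than that at the transition state of the fluoro member, 0.92.

The products are `CO[C:8]1=[CH:1][CH2:2][C@@H:3]2C(=O)C(Cl)=CC(=O)[C@@H:7]2[CH2:9]1` and `O=C1C=C(Cl)C(=O)[C@@H:3]2[CH2:2][CH:1]=[C:8](F)[CH2:9][C@H:7]12`, each with its group still on C8, now a carbon of the double bond C1-C8. For the whole step, the reaction energy in electronic energy between the separate, relaxed molecules of the two sides at ωB97M-V/def2-TZVP//B3LYP-D3(BJ)/def2-SVP in the gas phase for the fluoro member, -45.0 kcal/mol, and that for the methoxy member, -45.3 kcal/mol, are about the same.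

A second pair of barriers comes from the method of the geometries themselves: the barrier in electronic energy above the separated molecules at B3LYP-D3(BJ)/def2-SVP in the gas phase for the methoxy member, 4.7 kcal/mol, is lower than that for the fluoro member, 7.5 kcal/mol.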